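`NC(=O)c1c(F)ccc(OCC[C:5](c2ccccc2)=[O:3])c1F.[RuH:1]<-1<-2<-3<-4<-56(<-[cH]7[c]5([cH]1[c]4(C)[cH]2[c]37C)C)<-[NH2:4]CC[N]6S(=O)(C)=O`

Begin with what stays the same on both sides. The benzamide ring with its fluorine atoms, the ether chain that leaves it and the phenyl ring on C5 all come through this step unchanged, and the ring ligand and the sulfonyl group on the diamine stay with Ru1. Here is the step, with the ketone and the ruthenium complex on the left, and the alcohol and the ruthenium complex stripped of its hydrogens on the right: `NC(=O)c1c(F)ccc(OCC[C:5](c2ccccc2)=[O:3])c1F.[RuH:1]<-1<-2<-3<-4<-56(<-[cH]7[c]5([cH]1[c]4(C)[cH]2[c]37C)C)<-[NH2:4]CC[N]6S(=O)(C)=O>>NC(=O)c1c(F)ccc(OCC[C@@H:5](c2ccccc2)[OH:3])c1F.[Ru:1]1<-2<-3<-4<-5<-6([N](CC[NH:4]1)S(=O)(=O)C)<-[c]1([cH]2[c]6(C)[cH]5[c]3([cH]41)C)C`.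

Before you read it, take the notation. An arrow shows a ligand atom that lends electrons to the metal, and arrows from neighbouring carbons stand for one side-on hold. Energies and coordinates come from a neural network potential, OrbMol v2.

What sits on the metal? At the start Ru1 holds mesitylene and a mesylated ethylenediamine. Now look at the atoms around the moving part: H1 is bonded to Ru1, H4 to N4, N4 to Ru1 and O3 to C5, the ketone carbon that also carries the phenyl ring and the ether chain. What kind of change is this? What happens here is the reduction of a carbonyl group by a ruthenium hydride and the amine bound beside it. Which links change? As the drawing has it, C5-H1 and O3-H4 form, and Ru1-H1 and N4-H4 break. On the right, C5 has become the carbinol carbon of a secondary alcohol, with one configuration drawn, and N4 remains on Ru1.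

The drawing leaves questions open, and you can put them one by one. How do the partners lie? At the start and at the end the two molecules make up one complex. Which way round does the ketone meet the metal? The aromatic ring on C5 faces the ring ligand of Ru1, and the opposite arrangement was not computed. Must both hydrogens travel in one stretch? A stop on the way, at an ion pair in which only the hydride has moved, is not ruled out by this method, and it would mean a second saddle point.

Now take the shape, point by point. What can you say at the outset and at the finish? No bond lengths are given for the start and the end, as too few were checked. That leaves the third point. The hydride still bridges metal and carbon at the transition state, nearer to carbon, while the proton is on the move. Where has H1 got to? At the top C5-H1 comes to 1.25 Å, and at the top Ru1-H1 comes to 1.99 Å. And H4? At the top N4-H4 is 1.13 Å, and at the top O3-H4 reads 1.40 Å. What of the frame around them? O3-C5 stands at 1.32 Å at the top, and Ru1-N4 reads 2.10 Å at the top. How do the hydrogens pass between their partners? The angle Ru1-H1-C5 measures 143° at the top, and at the top the angle N4-H4-O3 comes to 166°.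

Turn to the energies. OrbMol v2 aims to copy ωB97M-V/def2-TZVPD; a small network taught at this level on similar steps corrected the electronic energies. What about the moving hydrogen? Zero-point energy is missing from the electronic energies, while a hydrogen moves in this step. Counting starts at the starting form, with gas-phase electronic energy. You face a 21.2 kcal/mol barrier. A single conformer and arrangement of the partners was followed, and a lower one may exist. And the finish? The second minimum sits 4.8 kcal/mol above the first. You pay 16.4 kcal/mol for the reverse step.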